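`O=C(C[S:6][O:7][CH2:9][C:4]#[CH:3])C(F)(F)F`

The ring where the bonds change has five atoms, S6, O7, C9, C4 and C3, strung along one open chain in this reactant: `O=C(C[S:6][O:7][CH2:9][C:4]#[CH:3])C(F)(F)F>>O=C(C[S@:6]([CH:3]=[C:4]=[CH2:9])=[O:7])C(F)(F)F`. Going along that chain in the reactant, C3 is a terminal alkyne carbon with one hydrogen, triple-bonded to C4. C4 is joined to C9, a methylene carbon, and C9 carries O7. O7 is singly bonded to S6, a sulfur with two neighbours and no oxygen doubly bonded to it. The other neighbour of S6 is a methylene carbon, and that methylene stands on a ketone carbonyl whose other side bears a trifluoromethyl group. Now the step: C3-S6 forms and C9-O7 breaks. O7-S6 rises to a double bond, and S6 ends up holding O7, C3 and the ketone arm, drawn with one specific configuration at sulfur. C3-C4 drops to a double bond and C4-C9 rises to a double bond. The three carbons now form an allene: C3 bears sulfur and one hydrogen, and C9 is a bare methylene end.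

38 reactions that we have computed ourselves make up a card (a summary in numbers, counted over reactions of one class) of this reaction's class: each is, as drawn, a [2,3]-sigmatropic rearrangement of a propargylic sulfenate to an allenyl sulfoxide; without exception they start from a prop-2-ynyl sulfenate whose sulfur stands on a CH2 group. A barrier counts from the minimum at the reactant end of the path; all energies are electronic, at ωB97M-V/def2-TZVP//B3LYP-D3(BJ)/def2-SVP in the gas phase. The card's barriers: median 23.1 kcal/mol; eight in ten from 22.3 kcal/mol to 24.0 kcal/mol. With each member left out in turn, the median of the others misses its barrier by 0.5 kcal/mol on the mean and comes within two kcal/mol for 100% of them. This reaction's own estimate, made without it, is 23.2 kcal/mol. This reaction's calculated barrier is 23.1 kcal/mol. The range of eight in ten of the card's barriers has this one inside it. The estimate is 0.1 kcal/mol too high; this miss is smaller than the card's mean error, 0.5 kcal/mol. At the saddle point, C3-S6: between 2.27 Å and 2.37 Å in eight of ten of the card's reactions, 2.31 Å by the card's estimate, 2.36 Å in the calculation; C9-O7: between 1.83 Å and 1.94 Å in eight of ten of the card's reactions, 1.87 Å by the card's estimate, 1.97 Å in the calculation.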